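`FC(F)[C:1]#[N+:4][S-:7].FC(F)(F)[N:5]=[CH2:9]`

The single change between the two structures is the group on C1: a difluoromethyl group in `FC(F)C#[N+][S-]`, a hydrogen atom in `C#[N+][S-]`. Everything else stays as it is, and both molecules meet the same partner, `[CH2:9]=[N:5]C(F)(F)F`, which carries a trifluoromethyl group on N5 and a methylene end at C9. For the difluoromethyl member the reaction as drawn is `FC(F)[C:1]#[N+:4][S-:7].FC(F)(F)[N:5]=[CH2:9]>>FC(F)[C:1]1=[N:4][S:7][CH2:9][N:5]1C(F)(F)F`. The chain C1, N4, S7 of the one molecule adds across N5 and C9 of the other: C1-N5 forms and S7-C9 forms. N5-C9 drops to a single bond, and C1-N4, drawn triple on the left, is drawn double on the right. The product `FC(F)C1=NSCN1C(F)(F)F` has a five-membered ring, and the hydrogen member ends in `FC(F)(F)N1C=NSC1`, with a ring of the same size.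

The varied group sits directly on a reacting atom: C1 gains a bond and keeps its group. S7, the other reacting end of that molecule, lies two bonds away from C1. Several matters are open. What does the exchange of hydrogen for difluoromethyl do to the barrier? Does it touch one new bond at the transition state, or both, or neither? And where does the step end?

What follows is electronic energy at ωB97M-V/def2-TZVP on geometries from B3LYP-D3(BJ)/def2-SVP in the gas phase wherever nothing else is named, with each barrier counted from the separated molecules. For the barrier itself, going from the hydrogen member to the difluoromethyl member lowers the barrier in electronic energy above the separated molecules at ωB97M-V/def2-TZVP//B3LYP-D3(BJ)/def2-SVP in the gas phase by 1.9 kcal/mol, from 2.5 kcal/mol to 0.6 kcal/mol.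

Now to the two transition states. By bond order is meant the Wiberg bond order in the IAO basis, at B3LYP-D3(BJ)/def2-SVP. The group stands on C1, and the bond to ask about next is C1-N5, the new bond at that atom. What distance has it reached in each member? Then S7-C9, at the other end of the same molecule: what distance there, what share of their change in bond order have the two forming bonds made, and how evenly do they progress? The two members are about the same in the C1-N5 distance, the S7-C9 distance, the mean share of their change in bond order that the two forming bonds have made and the synchronicity, all at the transition state.

Inside the hydrogen member, which of the two new bonds has come further? S7-C9 and C1-N5 are about equally far along at the transition state of the hydrogen member. And where do these saddle points lie along the path? The transition state is early in both members.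

The end of the step remains. Both members close the ring drawn above, and the reaction energy in electronic energy between the separate, relaxed molecules of the two sides at ωB97M-V/def2-TZVP//B3LYP-D3(BJ)/def2-SVP in the gas phase for the hydrogen member, -50.7 kcal/mol, is higher than that for the difluoromethyl member, -52.7 kcal/mol. One further comparison concerns the two barriers: the barrier in electronic energy above the separated molecules at B3LYP-D3(BJ)/def2-SVP in the gas phase for the hydrogen member, -1.0 kcal/mol, is higher than that for the difluoromethyl member, -3.2 kcal/mol.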